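A: The step as drawn is `[CH2:2]=[CH:9]CN(c1c(c(nc(Cl)[c:6]1)OCC)C)C(NCc1cc(c(-c2c(nn(c2)C)C(F)(F)F)nn1)C)=O>>n1nc(CNC(N2C[C@H:9]([CH2:2])[c:6]3c(Cl)nc(c(c32)C)OCC)=O)cc(c1-c1c(nn(C)c1)C(F)(F)F)C`. C6 belongs to a six-membered ring with one ring nitrogen and carries no substituent in the reactant. Its open valence stands between the carbon bearing chlorine and the carbon bearing the urea nitrogen. That nitrogen carries the allyl group, whose internal alkene carbon is C9 and whose terminal carbon is C2.

B: Which bonds change?

A: C9-C6 forms, and C2-C9 becomes a single bond. In the product C2 is a methylene end with the open valence. The drawing shows an attack of an aryl radical on an allyl group that makes a five-membered ring.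

B: What would one expect from the structures alone?

A: The forecaster reasoned that a radical at C6 would be very reactive. It expected a strongly exothermic closure with an early transition state. The forecaster argued that the short tether would impose an angle cost. It also expected a penalty for bringing the alkene into position. Freezing the rotations of the tether should add an entropic cost to the free energy.

B: And the forming bond?

A: An early transition state should keep it long. The forecaster thought the tight ring geometry would pull it in slightly compared with an intermolecular addition.

B: What does the optimised transition state show?

A: It has C9-C6 at 2.33 Å in the transition state, beside C2-C9 of length 1.34 Å in the transition state. On the forming bond: the forecast of 2.31 Å for C9-C6 is 0.02 Å shorter than the calculated value.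

B: And C2-C9 on either side?

A: The reactant has a C2-C9 separation of 1.33 Å at the start of the path. The product has a C2-C9 separation of 1.48 Å at the product end, beside C9-C6 of length 1.52 Å in the path's last minimum.

B: How high does the barrier lie?

A: Counting starts at the minimum at the start of the path, in gas-phase free energy (298 K, 1 atm, low modes after Grimme). The origin of both geometries and energies is a neural network potential, OrbMol v2. This step has a barrier that comes to 2.3 kcal/mol. The blind forecast of 6.5 kcal/mol for the barrier lies 4.2 kcal/mol over the calculated value. The barrier is that of a single starting conformer.

B: And the overall balance?

A: Closing the ring carries a reaction energy that comes to -33.9 kcal/mol between the two end minima. The potential imitates ωB97M-V with def2-TZVPD.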